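Student: When someone quotes "the barrier" for this elimination, which number do they mean?

Tutor: Start with the structures, `C[S-:9].C[C@H:8]([CH3:3])[Cl:4]>>C[SH:9].C[CH:8]=[CH2:3].[Cl-:4]`. The reactant `C[CH:8]([CH3:3])[Cl:4]` has chlorine Cl4 on C8, and C8 also carries a hydrogen and two methyl groups. One of those methyl groups is C3, which holds H3. The partner `C[S-:9]` is a sulfur anion, S9, with a single methyl group on it. To reach the products, S9-H3 forms, H3-C3 breaks and C8-Cl4 breaks, while C3-C8 rises to a double bond. The formal negative charge, drawn on S9 at the start, ends on Cl4 as free chloride. The transition state has the anti shape.

What stays open is how high the saddle point lies, and how that height depends on the kind of energy in which it is quoted. A convention comes before any value: unless something else is named, an energy here is an electronic energy at ωB97M-V/def2-TZVP on geometries from B3LYP-D3(BJ)/ma-def2-SVP (with p functions on hydrogen) in a conductor-like polarizable continuum model of acetonitrile, and a barrier is counted from the separated molecules; the geometries were optimised in that medium too.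

In that convention the saddle point of this step has a 21.4 kcal/mol barrier in electronic energy above the separated molecules at ωB97M-V/def2-TZVP//B3LYP-D3(BJ)/ma-def2-SVP (with p functions on hydrogen) in a conductor-like polarizable continuum model of acetonitrile. That is the bare starting value, and every other kind of energy is a correction to it.

What does the zero-point energy do? In the frequency calculation, going from electronic energy to electronic energy with zero-point energy at B3LYP-D3(BJ)/ma-def2-SVP (with p functions on hydrogen) in a conductor-like polarizable continuum model of acetonitrile lowers the barrier, counted from the separated molecules, by 2.3 kcal/mol. The thermal terms come next, and the result is a 19.3 kcal/mol barrier in enthalpy above the separated molecules at ωB97M-V/def2-TZVP//B3LYP-D3(BJ)/ma-def2-SVP (with p functions on hydrogen) in a conductor-like polarizable continuum model of acetonitrile.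

With all vibrations treated as harmonic, the computed value is a 27.9 kcal/mol barrier in free energy (harmonic, 1 atm) above the separated molecules at ωB97M-V/def2-TZVP//B3LYP-D3(BJ)/ma-def2-SVP (with p functions on hydrogen) in a conductor-like polarizable continuum model of acetonitrile. The free energy of activation is the free energy of the transition state minus that of the reactants, and it is the quantity that enters the rate constant.

What does the standard state change? With the harmonic treatment kept, the elimination has a 26.0 kcal/mol barrier in free energy (harmonic, 1 M) above the separated molecules at ωB97M-V/def2-TZVP//B3LYP-D3(BJ)/ma-def2-SVP (with p functions on hydrogen) in a conductor-like polarizable continuum model of acetonitrile.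

The last choice is how the low vibrational modes are handled. In the treatment after Grimme the same saddle point stands at a 28.8 kcal/mol barrier in free energy (low modes after Grimme, 1 atm) above the separated molecules at ωB97M-V/def2-TZVP//B3LYP-D3(BJ)/ma-def2-SVP (with p functions on hydrogen) in a conductor-like polarizable continuum model of acetonitrile.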